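Look at the two partners before anything else, and note what sits on the atoms that react. The step as drawn is `CC(=O)[CH:9]=[N+:8]=[N-:7].C[C:6](C1CC1)=[CH2:4]>>CC(=O)[C@H:9]1[N:8]=[N:7][C@:6](C)(C2CC2)[CH2:4]1`.

Start with the diazo compound. C9 carries an acetyl group and one hydrogen, and it is joined to N8, which is joined in turn to the terminal N7. As drawn, N8 bears the plus charge and N7 the minus charge. Now the alkene. C6 carries a methyl group and a cyclopropyl group, and C4 is a bare methylene end with two hydrogens. So one end of the double bond carries two carbon groups and the other carries none.

What do you count? Three atoms in a row on one side, C9, N8 and N7, and two atoms on the other, C4 and C6. Which ends meet? Read it off the product: C9-C4 forms and N7-C6 forms. The methylene carbon C4 thus stands between C9 and C6, and the carbon with the methyl and cyclopropyl groups is bound to nitrogen. What does the product look like as drawn? It has a five-membered ring of three carbons and two nitrogens. The two nitrogens stand side by side, joined by a double bond, and the formal charges are gone.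

What becomes of the old multiple bonds? C9-N8 drops to a single bond, and C4-C6 drops to a single bond. N8-N7 is drawn as a double bond on both sides of the arrow. Is anything else touched? The acetyl group and the three-membered ring of the cyclopropyl group are drawn the same on both sides, and no hydrogen moves. In the product, C9 bears a hydrogen, the acetyl group, N8 and C4, while C6 bears the methyl group, the cyclopropyl group, N7 and C4. At the saddle point the reacting atoms form a ring of five atoms, and the calculation has the acetyl carbonyl group s-trans to the reacting C9-N8 double bond.

How high is this saddle point?

Each number in a solvent rests on single points at the gas-phase geometries, in electronic energy at B3LYP-D3(BJ)/def2-SVP, and is set against the gas phase; the barrier is counted from the complex of the two partners; up to 0.5 kcal/mol counts as about the same. The calculation gives a barrier of 21.6 kcal/mol in the gas phase. In acetonitrile the conductor-like model raises the barrier by 0.3 kcal/mol and SMD lowers it by 0.3 kcal/mol: both count as about the same as in the gas phase. In toluene the conductor-like model raises the barrier by 0.1 kcal/mol and SMD lowers it by 0.2 kcal/mol: both count as about the same as in the gas phase. Between the two solvents in the conductor-like model the barrier differs by 0.2 kcal/mol, which counts as about the same. By charge is meant the IAO charge. The labelled atoms are the diazo carbon C9, the nitrogens N8 and N7, and the alkene carbons C4 and C6; at them C9-C4 and N7-C6 form, and C9-N8 and C4-C6 drop to a single bond. Signs aside, the labelled atoms bear 0.33 e less charge at the transition state than at the reactant end of the path. Take 100 steps computed alike whose labelled atoms bear over 0.10 e less charge, signs aside, at the transition state: acetonitrile in the conductor-like model lowers the barrier in 31 of them, leaves it about the same in 37 and raises it in 32; this step is among the 37 with about the same barrier; in SMD acetonitrile leaves this step's barrier about the same.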